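Given `FC(F)[C:1]#[CH:3].C[B:7](Cl)[Cl:4]>>C[B:7](Cl)/[CH:3]=[C:1](/C(F)F)[Cl:4]`, how far has each bond come at the saddle point, and what does the passage cost?

The step drawn here, read from left to right, is a haloboration of an alkyne, boron and the halogen adding to one side over four centres.

Partner A is `[CH:3]#[C:1]C(F)F`, which bears C1 and C3, and partner B is `C[B:7](Cl)[Cl:4]`, which bears Cl4 and B7. In partner A, C3 carries the hydrogen and C1 carries the difluoromethyl group. In partner B, boron carries a methyl group and two chlorines, and Cl4 is the one that moves. Comparing the two sides of the drawing, C3-B7 forms, C1-Cl4 forms and B7-Cl4 breaks. The triple bond between C1 and C3 is a double bond in the product. Boron ends on the carbon with the hydrogen, and Cl4 ends on the carbon with the difluoromethyl group.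

What do these three bonds look like at the top of the path? The optimised structure has C3-B7 at 1.73 Å and C1-Cl4 at 2.47 Å and B7-Cl4 at 1.96 Å at the transition state. For comparison, the bond that breaks starts from a B7-Cl4 distance of 1.77 Å at the reactant end of the path. The new bonds reach a C3-B7 distance of 1.56 Å at the product end of the path and a C1-Cl4 distance of 1.74 Å.

Which of the new bonds has come further, and how much of the old one is gone? Progress is counted here in bond orders, and by bond order is meant the Wiberg bond order in the IAO basis, by charge the IAO charge, at B3LYP-D3(BJ)/def2-SVP. In the calculation, C3-B7 has made 58% of its change in bond order at the transition state, and C1-Cl4 has made 20% of its change in bond order. For the bond being given up, B7-Cl4 has made 35% of its change in bond order. C3-B7 is further along than C1-Cl4 at the transition state, and C3-B7 is further along than B7-Cl4 at the transition state. For the two bonds at Cl4, along the path C1-Cl4 and B7-Cl4 change together. The saddle point is early, and the path has a single stage.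

Which partner gives electrons? Partner A has given up 0.26 e of charge at the transition state, and partner B has taken up 0.26 e of charge at the transition state.

How high is the climb? Unless something else is named, barriers are counted from the complex of the two partners and given in electronic energy, in the gas phase, at M06-2X/def2-TZVP//B3LYP-D3(BJ)/def2-SVP. The calculation gives a 26.4 kcal/mol barrier in electronic energy above the complex of the two partners at M06-2X/def2-TZVP//B3LYP-D3(BJ)/def2-SVP in the gas phase.

What does it cost to bend each partner into shape? The electronic distortion energy of partner B at B3LYP-D3(BJ)/def2-SVP in the gas phase, 25.2 kcal/mol, is larger than that of partner A, 13.7 kcal/mol. Against this cost stands an electronic interaction energy of -22.3 kcal/mol between the two distorted partners at the transition state at B3LYP-D3(BJ)/def2-SVP in the gas phase. The 13.7 kcal/mol of electronic energy to distort partner A, the 25.2 kcal/mol of electronic energy to distort partner B and the electronic interaction energy of -22.3 kcal/mol between them add up to the barrier of 16.6 kcal/mol in electronic energy above the separated molecules at B3LYP-D3(BJ)/def2-SVP in the gas phase.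

Where does the step end? The path closes with a reaction energy of -14.9 kcal/mol in electronic energy between the minima at the two ends of the path at M06-2X/def2-TZVP//B3LYP-D3(BJ)/def2-SVP in the gas phase.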